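`C[CH:1]=[N+:2]=[N-:7].C/[CH:6]=[N:5]/C`

The ring of reacting atoms at the saddle point has five members: C1, N2 and N7 of the diazo compound, and N5 and C6 of the imine, in the reaction `C[CH:1]=[N+:2]=[N-:7].C/[CH:6]=[N:5]/C>>C[C@@H:1]1[N:2]=[N:7][N:5](C)[C@@H:6]1C`. As drawn, from left to right, this step is a 1,3-dipolar cycloaddition of a diazo compound to an imine. The diazo compound `C[CH:1]=[N+:2]=[N-:7]` contains a chain of three atoms that runs from C1 through N2 to the terminal atom N7. C1 carries a methyl group and one hydrogen and is drawn with a double bond to N2. N2 is drawn with a second double bond, to N7. N2 bears the formal positive charge and N7 the formal negative charge. The imine `C/[CH:6]=[N:5]/C` has a methyl group at each end of its double bond. C6 carries one methyl group and one hydrogen, N5 carries the other methyl group, and the two methyl groups are drawn on opposite sides of C6-N5, as the E isomer. Two bonds form between the molecules, each joining an end of the chain to an end of the imine: C1-C6 is a new carbon-carbon bond, and N7-N5 is a new nitrogen-nitrogen bond. In the same step, C1-N2 drops to a single bond and C6-N5 drops to a single bond. N2-N7 is drawn as a double bond on both sides of the arrow. The product `C[C@@H:1]1[N:2]=[N:7][N:5](C)[C@@H:6]1C` holds a new ring closed by C1-C6 and N7-N5, with the three nitrogen atoms N2, N7 and N5 in a row. N2 and N7 are formally neutral there. C1 and C6 each bear a methyl group and a hydrogen and are stereocentres as drawn, and N5 bears its methyl group. B3LYP-D3(BJ)/def2-SVP, gas phase, for energies, geometries and harmonic frequencies alike; in this class two molecules meet at the saddle point, and both barriers count from the separated molecules. Vibrations keep half a quantum each even at absolute zero: the zero-point energy; its change on the way to the saddle point goes into the barrier. 16.5 kcal/mol in electronic energy, 18.4 kcal/mol with zero-point energy: a correction of +1.9 kcal/mol. In the 54 reactions counted for this class the median correction is +1.7 kcal/mol, four in five from +1.2 kcal/mol to +2.1 kcal/mol. Adding 1.7 kcal/mol to the electronic barrier of each of these reactions gave the one with zero-point energy to within 0.5 kcal/mol in at least four cases in five: the margin to keep. This reaction's own sum, 18.2 kcal/mol, misses the computed 18.4 kcal/mol by 0.2 kcal/mol: inside the margin.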